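`[CH2:6]=[N+:9]=[N-:2].COC(=O)[C:4](OC(C)=O)=[CH2:3]`

Notes to self on the diazomethane cycloaddition. The ring in which everything happens has five atoms: C6, N9 and N2 from `[CH2:6]=[N+:9]=[N-:2]`, and C3 and C4 from `COC(=O)[C:4](OC(C)=O)=[CH2:3]`. Going round it: C6, N9, N2, C4, C3 and back to C6. The whole reaction with labels is `[CH2:6]=[N+:9]=[N-:2].COC(=O)[C:4](OC(C)=O)=[CH2:3]>>COC(=O)[C@:4]1(OC(C)=O)[N:2]=[N:9][CH2:6][CH2:3]1`.

What the drawings say. C6 is the methylene end of the first partner, N9 is the middle nitrogen with the formal positive charge, N2 is the terminal nitrogen with the formal negative charge. In the other partner C3 is the unsubstituted methylene end of the alkene. C4 carries two groups, the methyl ester and the acetoxy group. Two bonds form: C6-C3 is a new bond between the two methylene carbons, and N2-C4 is a new bond from the terminal nitrogen to the substituted carbon. C6-N9 drops to a single bond, and so does C3-C4. The product `COC(=O)[C@@:4]1(OC(C)=O)[CH2:3][CH2:6][N:9]=[N:2]1` keeps a nitrogen-nitrogen double bond in the drawing, and C4 ends up as a carbon with four different neighbours, bonded to N2, C3, the ester carbon and the acetoxy oxygen.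

Questions to carry along the path. Where in the stretch of bond change does the top of the energy curve lie? How long are the two new bonds there? Do C6-C3 and N2-C4 change together, or one after the other? How high is the barrier?

Two conventions, so that I do not have to look them up again. On bond orders: the bond orders are of Wiberg's kind, in the IAO basis. On energies: unless something else is named, an energy here is an electronic energy at B3LYP-D3(BJ)/def2-SVP in the gas phase, and a barrier is counted from the complex of the two partners.

Now walk from the reactant end. The thing to look at on the way up is the pair of gaps that have to close, carbon to carbon on one side of the ring and nitrogen to carbon on the other. In the calculation, 24% into the stretch of the path in which the bonds change, the electronic energy at B3LYP-D3(BJ)/def2-SVP in the gas phase stands at 10.5 kcal/mol above the complex of the two partners; C6-C3 is 2.30 Å long (bond order 0.23), N2-C4 is 2.64 Å long (0.09).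

Next question: where is the top? On this path the transition state comes at 35% of the stretch of the path in which the bonds change. The climb to it comes out as a 12.2 kcal/mol barrier in electronic energy above the complex of the two partners at B3LYP-D3(BJ)/def2-SVP in the gas phase. A single point on the same geometry gives a 14.2 kcal/mol barrier in electronic energy above the complex of the two partners at ωB97M-V/def2-TZVP//B3LYP-D3(BJ)/def2-SVP in the gas phase.

Then past the top, on the product side. Keep the eye on the same two gaps and compare each length and bond order with its earlier value. The computed path shows that 50% into the stretch of the path in which the bonds change, the electronic energy at B3LYP-D3(BJ)/def2-SVP in the gas phase stands at 6.6 kcal/mol above the complex of the two partners; C6-C3 is 1.85 Å long (bond order 0.73), N2-C4 is 2.42 Å long (0.33).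

That leaves the matter of sequence for the two new bonds, and here each bond has its own marker. For the carbon-carbon one, C6-C3 reaches half of its change at 39% of the stretch of the path in which the bonds change. For the nitrogen-carbon one, N2-C4 reaches half of its change at 64% of that stretch. As for how many stages there are, along the path the bonds change in one stage. Within that, along the path N2-C4 lags behind C6-C3.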